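Notes for future me, worked forward from the drawings. On the first partner, `CO/[CH:3]=[CH:2]/[CH:5]=[O:9]`, a methoxy group sits on C3, C3 is double-bonded to C2, C2 is joined to C5, and C5 is the aldehyde carbon, double-bonded to O9. The second partner, `C[C:6]1=[CH:8]C1`, is a three-membered ring with one double bond. C6 carries a methyl group, C8 carries a hydrogen, and the third ring atom is a methylene that neighbours both. As drawn, the whole step is `CO/[CH:3]=[CH:2]/[CH:5]=[O:9].C[C:6]1=[CH:8]C1>>CO[C@H:3]1[CH:2]=[CH:5][O:9][C@H:8]2C[C@@:6]12C`.

As drawn, from left to right, this step is a hetero-Diels-Alder reaction of a heterodiene with an alkene. The ring that holds the reacting double bond sits under the diene's two inner atoms, and the group on that ring's reacting carbon points away from them.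

In the drawn product the methoxy group is still on C3, the methyl group is still on C6, and the methylene still bridges C6 and C8. C3 and C6 are now bonded, O9 and C8 are now bonded, and the new ring runs C3, C2, C5, O9, C8, C6. So two bonds form, C3-C6 and O9-C8. C6-C8 drops to a single bond, C3-C2 drops to a single bond, C5-O9 drops to a single bond, and C2-C5 rises to a double bond. I'll take the open points one at a time as the path reaches them.

Conventions first: unless the sentence names something else, read every energy as electronic energy at B3LYP-D3(BJ)/def2-SVP in the gas phase and every barrier as measured from the complex of the two partners. Same for the bond language: the bond orders are of Wiberg's kind, in the IAO basis and the charges are IAO charges.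

On the computed path, the pairs to watch are C3 with C6 and O9 with C8: 1% into the stretch of the path in which the bonds change, the electronic energy at B3LYP-D3(BJ)/def2-SVP in the gas phase stands at 6.2 kcal/mol above the complex of the two partners; C3-C6 is 2.71 Å long (bond order 0.05), O9-C8 is 2.47 Å long (0.06).

Where does the transition state lie? 46% of the stretch of the path in which the bonds change lies before the transition state. And in terms of C3-C6 and O9-C8? Early or late is judged here by the bond orders: on average the two forming bonds have come 34% of their way at the transition state (early under 40%, late over 60%), which makes it early; the place on the way, in per cent of the stretch, is a second measure.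

How high does the transition state stand? The calculation gives a barrier that comes to 16.5 kcal/mol above the complex of the two partners, in electronic energy at B3LYP-D3(BJ)/def2-SVP in the gas phase. Right next to it goes a barrier that comes to 20.3 kcal/mol above the complex of the two partners, in electronic energy at ωB97M-V/def2-TZVP//B3LYP-D3(BJ)/def2-SVP in the gas phase.

Do C3-C6 and O9-C8 change one after the other, or side by side? Along the path C3-C6 and O9-C8 change together.

Then C3-C6 and O9-C8 again: 73% into the stretch of the path in which the bonds change, the electronic energy at B3LYP-D3(BJ)/def2-SVP in the gas phase stands at 3.4 kcal/mol above the complex of the two partners; C3-C6 is 1.90 Å long (bond order 0.71), O9-C8 is 1.75 Å long (0.71).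

At 73% of that stretch the path is not yet at its end: the energy there lies 42.0 kcal/mol above the minimum at the product end of the path. The calculation finds a reaction energy of -38.6 kcal/mol between the minima at the two ends of the path, in electronic energy at B3LYP-D3(BJ)/def2-SVP in the gas phase.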